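`CO[C:3](=[S:7])[O:4][c:5]1ccc(OC(C)C)cc1`

In the left-hand structure the reacting atoms form a chain: the ring carbon C5, the oxygen O4, the carbon C3 and the sulfur S7. Besides O4 and S7, C3 carries a methoxy group, and C5 belongs to a benzene ring with an isopropoxy group at the position para to it. The reaction as drawn is `CO[C:3](=[S:7])[O:4][c:5]1ccc(OC(C)C)cc1>>CO[C:3]([S:7][c:5]1ccc(OC(C)C)cc1)=[O:4]`. As drawn, from left to right, this step is a 1,3 shift of an aryl group from oxygen to sulfur in O-aryl thiono compounds.

The reactant, `CO[C:3](=[S:7])[O:4][c:5]1ccc(OC(C)C)cc1`, is a thionocarbonate. Its C3 is a thiocarbonyl carbon with three neighbours: S7 by a double bond, and O4 and the methoxy oxygen by single bonds. O4 bridges C3 and the ring, and S7 is a terminal atom bonded to C3 alone. The product, `CO[C:3](=[O:4])[S:7][c:5]1ccc(OC(C)C)cc1`, is a neutral isomer of the reactant and a thiocarbonate. Its C3 is a carbonyl carbon, with O4 as the terminal atom, and S7 is the bridge between C3 and the ring. On the product side C5-S7 is the new bond. C5-O4 breaks, and it is the one bond of the reactant that is gone. O4-C3 rises to a double bond. C3-S7 drops to a single bond. The ring carbon C5 carries no hydrogen, and each of its two ring neighbours carries one. Neither structure bears a formal charge. The attacking atom S7 and the departing atom O4 are both attached to C3, and C3 is the one atom that stays bonded to both of them across the step.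

One set of geometries, optimised at B3LYP-D3(BJ)/def2-SVP, serves both levels; by reaction energy is meant the difference between the reactant and the product, each at its lowest located minimum; electronic energies in the gas phase are used throughout. This step's reaction energy is -13.7 kcal/mol at B3LYP-D3(BJ)/def2-SVP and -15.7 kcal/mol at ωB97M-V/def2-TZVP; that is a shift of -2.0 kcal/mol. Among the 253 steps counted for this class, the median shift is -1.4 kcal/mol, with eight of ten between -1.9 kcal/mol and -1.0 kcal/mol; among those counted, this step lies under that span. On a further step of the class, take 1.4 kcal/mol off the value at B3LYP-D3(BJ)/def2-SVP, and the result estimates that step's reaction energy at ωB97M-V/def2-TZVP, allowing 0.5 kcal/mol, that span's farthest reach from its median; that margin is on the change of level alone. Applied to this step, the rule turns -13.7 kcal/mol into -15.1 kcal/mol (less 1.4 kcal/mol); at ωB97M-V/def2-TZVP the calculation gives -15.7 kcal/mol, 0.6 kcal/mol away, outside the margin; taken over unchanged, the value at B3LYP-D3(BJ)/def2-SVP would lie 2.0 kcal/mol from the one at ωB97M-V/def2-TZVP.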